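On seeing the structures, the forecaster thought of a retro-ene fragmentation, a cyclic hydrogen shift that would cut the molecule in two. Let us put the reactant on the board, `[H]/[N:6]=[C:1](\N)[NH:7][N:10](C)[CH:3]=[CH2:9]`, and follow that reasoning before we look at any result.

What the drawing tells us is plain enough. H9 sits on the terminal vinyl carbon C9. N6-H9 forms, C9-H9 breaks, and N10-C3 breaks. The two carbons leave as `C#C`, and what stays is `C[N-:10][NH+:7]=[C:1](N)[NH2:6]`, drawn with a formal negative charge on N10 and a formal positive charge on N7. The reacting atoms close a ring of seven at the transition state.

The forecaster reasoned that two features should make this step demanding. It argued that H9 is a vinylic hydrogen, and that pulling it off while a triple bond is made should cost more than an allylic hydrogen transfer would. It also reasoned that the nitrogen fragment left over is charge-separated, and it expected that fragment to lie high above the reactant even with the amino groups on C1 spreading the positive charge. From such a costly fragmentation the forecaster inferred that the transition state should look like the products. It expected a stretched bond from H9 to carbon and a bond from H9 to nitrogen that would be close to its final length. It guessed a high barrier to go with all that.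

Now we turn to the geometry of the saddle point. The calculation gives N6-H9 at 1.05 Å and N10-C3 at 2.12 Å and C9-H9 at 1.93 Å at the transition state. For reference we write the starting values beside them: the calculation gives a C9-H9 distance of 1.09 Å at the reactant end of the path and an N10-C3 distance of 1.38 Å. On the other side of the path it gives an N6-H9 distance of 1.03 Å at the product end of the path.

How far have the bonds themselves changed? A word on conventions here: the bond orders are of Wiberg's kind, in the IAO basis and the charges are IAO charges, at B3LYP-D3(BJ)/def2-SVP. By that count, N6-H9 has made 95% of its change in bond order at the transition state, and C9-H9 has made 90% of its change in bond order. For the bond between nitrogen and the vinyl carbon, N10-C3 has made 75% of its change in bond order. As for that bond against the proton's departure, at the transition state, C9-H9 is further along than N10-C3, and the bond order of C9-H9 at the transition state, 0.09, is smaller than that of N10-C3, 0.32. Over the set, the three forming and breaking bonds have made 87% of their change in bond order on average at the transition state. The carbon pair deserves a look too, and the calculation finds C3-C9 with a bond order of 2.58.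

Where does the charge go? On the nitrogen that is drawn anionic in the product, the calculation gives a charge of -0.07 e on N10 at the reactant end of the path and a charge of -0.37 e on N10 at the transition state. The moving hydrogen carries a charge of 0.12 e on H9 at the reactant end of the path and a charge of 0.29 e on H9 at the transition state.

Now we need the energies, and the convention comes with them: unless something else is named, an energy here is an electronic energy at ωB97M-V/def2-TZVP on geometries from B3LYP-D3(BJ)/def2-SVP in the gas phase, and a barrier is counted from the minimum at the reactant end of the path. For the fragmentation as a whole the calculation gives a reaction energy of 61.0 kcal/mol in electronic energy between the minima at the two ends of the path at ωB97M-V/def2-TZVP//B3LYP-D3(BJ)/def2-SVP in the gas phase. For the climb to the saddle point it gives a barrier of 86.3 kcal/mol in electronic energy above the minimum at the reactant end of the path at ωB97M-V/def2-TZVP//B3LYP-D3(BJ)/def2-SVP in the gas phase.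

With that on the board we go through the guesses one at a time. On the position of the saddle point along the path: the blind forecast that the transition state would be late holds: this is a late transition state. On the new bond to nitrogen: the blind forecast of 1.22 Å for N6-H9 at the transition state came out 0.17 Å too long. On the bond that hydrogen leaves: the forecast of 1.42 Å for C9-H9 came out 0.51 Å too short. On the height of the climb: the blind forecast of 52.0 kcal/mol for the barrier in electronic energy above the minimum at the reactant end of the path at ωB97M-V/def2-TZVP//B3LYP-D3(BJ)/def2-SVP in the gas phase came out 34.3 kcal/mol too low.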